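The reactant `C[c:1]1[cH:8][o:6][cH:2][n:5]1` is a five-membered ring that holds one oxygen, O6, and one nitrogen, N5. C1 carries a methyl group and is bonded to N5 and to C8. C2 sits between N5 and O6 and carries a hydrogen, and so does C8, the other neighbour of O6. With labels the ring is written `C[c:1]1[n:5][cH:2][o:6][cH:8]1`.

What has to happen to reach the product `C[C@:1]1([CH:8]=[O:6])[CH:2]=[N:5]1`? O6-C2 breaks and C1-C2 forms. C1, C2 and N5 then make up a three-membered ring, and C8 with O6 hangs from C1 as a formyl group beside the methyl group. In the transition state the reacting atoms form a ring of four atoms.

What would one expect from these structures alone? The forecaster reasoned that a fully conjugated ring is given up for a small ring with a carbon-nitrogen double bond. It reasoned that the step should therefore cost much energy and that the transition state should lie late, near the product. The forecaster argued that the cleavage at oxygen should come first, because it would open the ring to a chain. It thought that only then could the two carbons close on each other. The forecaster pictured two stages with a flat open-chain region between them, though it expected a single transition state.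

Before any energy is named, the convention: barriers are counted from the minimum at the reactant end of the path; unless something else is named they are given in electronic energy, in the gas phase, at B3LYP-D3(BJ)/def2-SVP. For the bonds, bond orders are Wiberg bond orders in the IAO basis.

Where do the two carbons and the oxygen stand near the reactant end? The calculation gives a point there: at 2% of the stretch of the path in which the bonds change the electronic energy at B3LYP-D3(BJ)/def2-SVP in the gas phase is 11.4 kcal/mol above the minimum at the reactant end of the path, with C1-C2 at 2.15 Å (bond order 0.03), O6-C2 at 1.51 Å (0.99).

The thing to watch next is the distance from O6 to C2 against the distance from C1 to C2, up to the top of the profile. Where does the top lie? In the calculation, the transition state comes at 66% of the stretch of the path in which the bonds change. There the calculation shows both bonds in transit: at 66% of the stretch of the path in which the bonds change the electronic energy at B3LYP-D3(BJ)/def2-SVP in the gas phase is 90.7 kcal/mol above the minimum at the reactant end of the path, with C1-C2 at 1.97 Å (bond order 0.37), O6-C2 at 2.25 Å (0.22).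

How does this place the transition state? On that question, the blind forecast that the transition state would be late holds: judged by how far the bond changes have come, the transition state is late.

Do the two bonds change one after the other? The calculation finds that O6-C2 reaches half of its change at 33% of the stretch of the path in which the bonds change, while C1-C2 reaches half of its change at 71% of that stretch. On the sequence, the blind forecast that O6-C2 would change before C1-C2 along the path holds: along the path C1-C2 lags behind O6-C2.

Is there a flat open-chain stretch between the two events? On the form of the path, the forecast that the path would run in two stages does not hold: along the path the bonds change in one stage.

How high is the climb? The calculation gives a barrier of 90.7 kcal/mol in electronic energy above the minimum at the reactant end of the path at B3LYP-D3(BJ)/def2-SVP in the gas phase. On the same geometries it gives a barrier of 91.0 kcal/mol in electronic energy above the minimum at the reactant end of the path at ωB97M-V/def2-TZVP//B3LYP-D3(BJ)/def2-SVP in the gas phase. On the height, the blind forecast of 62.0 kcal/mol for the barrier in electronic energy above the minimum at the reactant end of the path at B3LYP-D3(BJ)/def2-SVP in the gas phase came out 28.7 kcal/mol too low.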